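Before anything is claimed about energies, what do the drawings themselves show? The diene `CO/[CH:2]=[CH:1]/[CH:4]=[CH2:8]` carries a methoxy group on its end carbon C2, and its other end, C8, is a methylene carbon. The aldehyde `FC(F)[CH:9]=[O:3]` has a difluoromethyl group on the carbonyl carbon C9, which is double-bonded to O3.

What must happen next? Each end of the diene has to meet one end of the carbonyl, and two pairings are open. One pairing forms C8-C9 and C2-O3: `CO/[CH:2]=[CH:1]/[CH:4]=[CH2:8].FC(F)[CH:9]=[O:3]>>CO[C@H:2]1[CH:1]=[CH:4][CH2:8][C@@H:9](C(F)F)[O:3]1`. The other forms C2-C9 and C8-O3: `CO/[CH:2]=[CH:1]/[CH:4]=[CH2:8].FC(F)[CH:9]=[O:3]>>CO[C@@H:2]1[CH:1]=[CH:4][CH2:8][O:3][C@@H:9]1C(F)F`. The names for these are meta and ortho. In the meta products C2 carries both the methoxy oxygen and O3, while in the ortho products C2 is bonded directly to C9. On each path C1-C4 rises to a double bond, while C1-C2, C4-C8 and C9-O3 each drop to a single bond. At the transition state the reacting atoms form a ring of six atoms on all four paths. Each pairing comes in an endo and an exo form, named by the difluoromethyl group. The four products as drawn are `CO[C@H]1C=CC[C@@H](C(F)F)O1` for endo meta, `CO[C@@H]1C=CC[C@@H](C(F)F)O1` for exo meta, `CO[C@@H]1C=CCO[C@@H]1C(F)F` for endo ortho and `CO[C@@H]1C=CCO[C@H]1C(F)F` for exo ortho.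

What should one expect from these structures alone? The forecaster reasoned that the methoxy group would feed electron density to C8 and that C9 would be the electrophilic end of the aldehyde. The forecaster reasoned that C8 to C9 would then be the matched bond and that a C2 carrying two oxygens would be stabilised as it formed. The forecaster expected that the ortho paths would suffer a mismatch of polarity and that both ortho barriers would lie above both meta barriers. Within each pairing the endo arrangement should have the barrier below that of the exo arrangement, because it should best stabilise the partial charges at the forming bonds.

Energies are given in electronic energy at ωB97M-V/def2-TZVP//B3LYP-D3(BJ)/def2-SVP in the gas phase and a barrier is counted from the separated molecules, unless something else is named. On the four barriers: the blind forecast that the barriers would rise in the order the endo meta path, the exo meta path, the endo ortho path and the exo ortho path holds as far as the calculation tells them apart: in rising order of the barrier in electronic energy above the separated molecules at ωB97M-V/def2-TZVP//B3LYP-D3(BJ)/def2-SVP in the gas phase: the endo meta path, 12.0 kcal/mol, and the exo meta path, 13.0 kcal/mol, about the same; the endo ortho path, 24.3 kcal/mol; the exo ortho path, 26.0 kcal/mol.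

Can the two meta paths be told apart at all? The barrier in electronic energy above the separated molecules at ωB97M-V/def2-TZVP//B3LYP-D3(BJ)/def2-SVP in the gas phase of the endo meta path and that of the exo meta path lie 1.0 kcal/mol apart, which counts as about the same; the endo meta path and the exo meta path lie too close to name a winner. And what separates the two pairings? Comparing the endo paths, the barrier in electronic energy above the separated molecules at ωB97M-V/def2-TZVP//B3LYP-D3(BJ)/def2-SVP in the gas phase of the endo ortho path lies 12.3 kcal/mol above that of the endo meta path. Taken over all four paths, the calculation spans a range of 14.0 kcal/mol between the lowest and the highest value of the barrier in electronic energy above the separated molecules at ωB97M-V/def2-TZVP//B3LYP-D3(BJ)/def2-SVP in the gas phase in the series.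

What do the saddle points look like? The optimised meta structures show lengths of 1.99 Å for C8-C9 and 2.24 Å for C2-O3 at the transition state of the endo meta path, and lengths of 2.02 Å for C8-C9 and 2.19 Å for C2-O3 at the transition state of the exo meta path. The ortho structures show lengths of 2.08 Å for C2-C9 and 1.96 Å for C8-O3 at the transition state of the endo ortho path, and lengths of 2.12 Å for C2-C9 and 1.95 Å for C8-O3 at the transition state of the exo ortho path.

Lengths alone leave open how much bonding has developed, and that needs a measure of its own. The bond orders are of Wiberg's kind, in the IAO basis, at B3LYP-D3(BJ)/def2-SVP. How far have the forming bonds come at each saddle point? On average the two forming bonds stand at 34% of their change in bond order at the transition state of the endo meta path, and on average the two forming bonds stand at 34% of their change in bond order at the transition state of the exo meta path. On average the two forming bonds stand at 43% of their change in bond order at the transition state of the endo ortho path, and on average the two forming bonds stand at 42% of their change in bond order at the transition state of the exo ortho path.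

Where does that put each transition state on its path? The transition state of the endo meta path is early, and the transition state of the exo meta path is early. The transition state of the endo ortho path is central, and the transition state of the exo ortho path is central.

Do the two forming bonds keep pace with each other? In rising order of the synchronicity at the transition state: the endo meta path, 0.61, and the exo meta path, 0.65, about the same; the endo ortho path, 0.96, and the exo ortho path, 1.00, about the same. Bond by bond, at the transition state of the endo meta path, C8-C9 is further along than C2-O3, and at the transition state of the exo meta path, C8-C9 is further along than C2-O3. On the ortho side, C2-C9 and C8-O3 are about equally far along at the transition state of the exo ortho path.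

Does the share of the bond-order change made at the transition state go along with the barrier here?

Among the four paths, in every pair that differs in both, the lower barrier in electronic energy above the separated molecules at ωB97M-V/def2-TZVP//B3LYP-D3(BJ)/def2-SVP in the gas phase goes with the smaller mean share of their change in bond order that the two forming bonds have made at the transition state; in one further pair the barrier differs though that share does not.

Now the reaction energies. The endo meta path has a reaction energy of -35.3 kcal/mol in electronic energy between the separate, relaxed molecules of the two sides at ωB97M-V/def2-TZVP//B3LYP-D3(BJ)/def2-SVP in the gas phase on the endo meta path. Its exo counterpart comes to a reaction energy of -38.0 kcal/mol in electronic energy between the separate, relaxed molecules of the two sides at ωB97M-V/def2-TZVP//B3LYP-D3(BJ)/def2-SVP in the gas phase on the exo meta path. The endo ortho path shows a reaction energy of -27.8 kcal/mol in electronic energy between the separate, relaxed molecules of the two sides at ωB97M-V/def2-TZVP//B3LYP-D3(BJ)/def2-SVP in the gas phase on the endo ortho path. Its exo counterpart has a reaction energy of -26.8 kcal/mol in electronic energy between the separate, relaxed molecules of the two sides at ωB97M-V/def2-TZVP//B3LYP-D3(BJ)/def2-SVP in the gas phase on the exo ortho path.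

Does the reaction energy go along with the barrier here?

Among the four paths, in every pair that differs in both, the lower barrier in electronic energy above the separated molecules at ωB97M-V/def2-TZVP//B3LYP-D3(BJ)/def2-SVP in the gas phase goes with the lower reaction energy between the separate, relaxed molecules of the two sides; in one further pair the barrier differs though the reaction energy does not.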